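`N#CC[C:8](CC#N)=[S+:5][O-:9].CO[C:1]#[C:4]C`

Two new bonds have to be made here, C8-C4 and O9-C1, as you can read from `N#CC[C:8](CC#N)=[S+:5][O-:9].CO[C:1]#[C:4]C>>CO[C:1]1=[C:4](C)[C:8](CC#N)(CC#N)[S:5][O:9]1`. Is anything broken outright? As drawn, nothing is: C8-S5 drops to a single bond, and C4-C1, drawn triple, ends as a double bond. Look at what each carbon carries. C8 holds two cyanomethyl arms, C1 the methoxy group and C4 the methyl group. Now follow the atoms round the product: C1, C4, C8, S5, O9 and back to C1, a ring of five atoms. The formal plus on S5 and the formal minus on O9 are gone from the drawn product.

The step drawn here, read from left to right, is a 1,3-dipolar cycloaddition of a sulfine (a thiocarbonyl oxide) to an alkyne.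

How high is the climb to the saddle point between these structures? And what becomes of that number when you change the kind of energy, the level of theory or the medium? One saddle point can carry several correct barriers, so you need to know what each one counts.

To begin with, the level is ωB97M-V/def2-TZVP//B3LYP-D3(BJ)/def2-SVP in the gas phase, the energies are given in electronic energy and a barrier is counted from the separated molecules, unless something else is named. The calculation then gives a barrier that comes to 16.2 kcal/mol in electronic energy above the separated molecules at ωB97M-V/def2-TZVP//B3LYP-D3(BJ)/def2-SVP in the gas phase.

Now go from one kind of energy to the next. Zero-point energy is the vibrational energy that a molecule keeps even in its lowest vibrational state. Put it in and you have a barrier that comes to 17.4 kcal/mol in electronic energy with zero-point energy above the separated molecules at ωB97M-V/def2-TZVP//B3LYP-D3(BJ)/def2-SVP in the gas phase. Enthalpy is the next kind, with a barrier that comes to 16.7 kcal/mol in enthalpy above the separated molecules at ωB97M-V/def2-TZVP//B3LYP-D3(BJ)/def2-SVP in the gas phase. What about free energy? Here you meet a barrier that comes to 32.3 kcal/mol in free energy (harmonic, 1 atm) above the separated molecules at ωB97M-V/def2-TZVP//B3LYP-D3(BJ)/def2-SVP in the gas phase. Change the treatment of the low modes and you have a barrier that comes to 32.1 kcal/mol in free energy (low modes after Grimme, 1 atm) above the separated molecules at ωB97M-V/def2-TZVP//B3LYP-D3(BJ)/def2-SVP in the gas phase. And the standard state? With harmonic modes, the calculation arrives at a barrier that comes to 30.4 kcal/mol in free energy (harmonic, 1 M) above the separated molecules at ωB97M-V/def2-TZVP//B3LYP-D3(BJ)/def2-SVP in the gas phase. With the low modes treated the other way, you are left with a barrier that comes to 30.2 kcal/mol in free energy (low modes after Grimme, 1 M) above the separated molecules at ωB97M-V/def2-TZVP//B3LYP-D3(BJ)/def2-SVP in the gas phase.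

Next, keep the structures and change the level of theory. On the geometries optimised at B3LYP-D3(BJ)/def2-SVP, the saddle point's and those of the minima on both sides, the barrier in electronic energy above the separated molecules in the gas phase comes to 4.8 kcal/mol at B3LYP-D3(BJ)/def2-SVP, 15.2 kcal/mol at B3LYP/6-31G(d), 5.0 kcal/mol at PBE0-D3(BJ)/def2-SVP and 16.2 kcal/mol at ωB97M-V/def2-TZVP.

How do two of these stand against the level that made the geometries? From B3LYP-D3(BJ)/def2-SVP to B3LYP/6-31G(d)//B3LYP-D3(BJ)/def2-SVP the barrier, counted from the separated molecules, rises by 10.4 kcal/mol; both barriers are in electronic energy in the gas phase. From B3LYP-D3(BJ)/def2-SVP to PBE0-D3(BJ)/def2-SVP//B3LYP-D3(BJ)/def2-SVP the barrier, counted from the separated molecules, moves by 0.2 kcal/mol: the two values count as about the same; both barriers are in electronic energy in the gas phase.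

What about the medium? You have two solvents here, each under two continuum models. At B3LYP-D3(BJ)/def2-SVP, in electronic energy, a conductor-like polarizable continuum model of acetonitrile in place of the gas phase raises the barrier, counted from the separated molecules, by 3.5 kcal/mol. At B3LYP-D3(BJ)/def2-SVP, in electronic energy, the SMD (solvation model based on density) continuum model of acetonitrile in place of the gas phase raises the barrier, counted from the separated molecules, by 4.0 kcal/mol. At B3LYP-D3(BJ)/def2-SVP, in electronic energy, a conductor-like polarizable continuum model of toluene in place of the gas phase raises the barrier, counted from the separated molecules, by 1.9 kcal/mol. At B3LYP-D3(BJ)/def2-SVP, in electronic energy, the SMD (solvation model based on density) continuum model of toluene in place of the gas phase raises the barrier, counted from the separated molecules, by 2.8 kcal/mol.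

Where does the step lead?

The step has a reaction energy of -63.0 kcal/mol in electronic energy between the minima at the two ends of the path at B3LYP-D3(BJ)/def2-SVP in the gas phase.

It also has a reaction energy of -56.9 kcal/mol in electronic energy between the minima at the two ends of the path at ωB97M-V/def2-TZVP//B3LYP-D3(BJ)/def2-SVP in the gas phase.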